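`Brc1ccc(C(c2ccc(Br)cc2)[S@H+:6][SiH2-:5])cc1`

Reacting atoms here: S6 and Si5, bonded to each other, with H6 on S6. The third group on S6 is a diarylmethyl carbon, and each of its two benzene rings has a bromine para to that carbon. Si5 carries two further hydrogens, neither of them labelled.

The step as drawn, left to right: `Brc1ccc(C(c2ccc(Br)cc2)[S@H+:6][SiH2-:5])cc1>>Brc1ccc(C(c2ccc(Br)cc2)[S:6][SiH3:5])cc1`

As drawn, from left to right, this step is a shift of a hydrogen from sulfur to silicon in the Lewis adduct of a silylene with a single thiol molecule, the second half of the insertion into the S-H bond, computed in the gas phase.

Left side first. The reactant is one molecule with both formal charges inside it: plus on S6, minus on Si5, net zero. S6 has three bonds, Si5 has three bonds as well, and in a Lewis count Si5 keeps a lone pair. The labelled drawing also gives S6 a defined configuration, with the lone pair of sulfur taking the fourth position.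

Right side: one molecule again, a neutral silyl sulfide of the same diarylmethyl group, with no formal charge anywhere. Si5 has four bonds here, three of them to hydrogen, and S6 has two, with no stereo mark on it. In the same count S6 holds one lone pair on the left and two on the right, and Si5 has none on the right.

One bond is new on the product side: Si5-H6 forms. One is gone: S6-H6 breaks.

A single level serves throughout, B3LYP-D3(BJ)/def2-SVP in the gas phase, for geometries and harmonic frequencies too; in this class one molecule becomes another; the two reaction energies told here are taken between the reactant and the product, each at its lowest located minimum, as the product side's energy less the reactant side's; 298.15 K, every species an ideal gas at 1 atm; the entropy term means minus the temperature times the entropy of the product side less that of the reactant side, so lost entropy shows as a plus. The electronic reaction energy of this step, -45.0 kcal/mol, becomes -43.0 kcal/mol in free energy: the correction amounts to +2.0 kcal/mol. As many molecules come out as went in, so free motion is neither won nor lost to speak of: the entropy term alone comes to +1.5 kcal/mol; zero-point energy and thermal enthalpy account for the other +0.5 kcal/mol of the correction. Whatever the class, over 17,607 computed steps in which one molecule becomes another, the largest with 26 non-hydrogen atoms, the corrections have their median at +0.1 kcal/mol; -1.6 kcal/mol to +3.1 kcal/mol holds four in five; a step of an unknown class can go by the rule by the count of molecules: its electronic reaction energy alone, with a margin of 3.0 kcal/mol. Narrowed to this class (141 counted steps) the median correction is +1.3 kcal/mol and four in five fall between +0.5 kcal/mol and +2.2 kcal/mol; this step lies inside that range. The class's rule gives a further step's reaction energy in free energy as its electronic reaction energy plus 1.3 kcal/mol, and its margin is 0.9 kcal/mol, and at least four in five of the counted corrections lie that near the median; the margins told here describe the correction's spread, not the reaction energy's accuracy; a class whose margin is over half of its median (0.9 kcal/mol on 1.3 kcal/mol) settles the correction's sign in four cases of five and leaves its size between +0.5 kcal/mol and +2.2 kcal/mol: the sign carries over, the amount does not. Worked on this step, the rule by the count of molecules keeps -45.0 kcal/mol; the calculation has -43.0 kcal/mol; the two lie 2.0 kcal/mol apart, inside the count's margin of 3.0 kcal/mol. By the class's rule the estimate is -45.0 kcal/mol plus 1.3 kcal/mol, or -43.7 kcal/mol: a gap of 0.7 kcal/mol to the computed -43.0 kcal/mol, inside that rule's margin of 0.9 kcal/mol; on this step the class's rule is the closer of the two.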